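The cyclopropyl member is `O=[S:1]1(=O)[CH2:3][CH:4]=[C:2](C2CC2)[C@H:9]1c1ccccc1>>O=[S:1]=O.c1ccc(/[CH:9]=[C:2](\C2CC2)[CH:4]=[CH2:3])cc1`, and the oxazol-2-yl member is `O=[S:1]1(=O)[CH2:3][CH:4]=[C:2](c2ncco2)[C@H:9]1c1ccccc1>>O=[S:1]=O.c1ccc(/[CH:9]=[C:2](\c2ncco2)[CH:4]=[CH2:3])cc1`. The pair shown is made of two reactions of a single class: from left to right as drawn, a cheletropic loss of sulfur dioxide from a 3-sulfolene to a diene each time.

Each left-hand side is one molecule built on a five-membered ring of one sulfur and four carbon atoms. Read around the ring, the atoms are S1, C3, C4, C2 and C9, and C9 closes the ring by its bond to S1. S1 bears two oxygen atoms, C9 bears a phenyl group, and C4 and C2 share the double bond of the ring. Each right-hand side is two separate molecules: sulfur dioxide, made of S1 and its two oxygen atoms, and an open-chain diene whose carbon chain runs C3, C4, C2, C9. C3-S1 and C9-S1 are the two bonds that break. C3-C4 rises to a double bond, C2-C9 rises to a double bond, and C4-C2 drops to a single bond. The one group that is changed is the substituent on C2: a cyclopropyl group in the cyclopropyl member and an oxazol-2-yl group in the oxazol-2-yl member, each joined to C2 through a ring carbon. C2 is itself an atom whose bonds change. On the left-hand side the group sits on this ring carbon, two bonds from S1 by way of C9. On the right-hand side it sits on the same atom, now an inner carbon of the diene, with the double bond to C9 and the single bond to C4.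

For both members the reaction energy is taken between the separate, relaxed molecules of the two sides, right-hand side less left-hand side; the four numbers rest on the structures optimised in the gas phase; the reaction energies compared are electronic ones, from the single level B3LYP-D3(BJ)/def2-SVP; a difference of 1.0 kcal/mol or less is too close to call; above that, the lower reaction energy is the more negative or less positive one. In the gas phase the reaction energy of the cyclopropyl member is 9.0 kcal/mol and that of the oxazol-2-yl member 10.3 kcal/mol, so that the cyclopropyl member lies 1.3 kcal/mol lower. In a conductor-like polarizable continuum model of toluene the cyclopropyl member shows a reaction energy of 10.8 kcal/mol, the oxazol-2-yl member one of 11.8 kcal/mol: too close to call, the difference being 1.0 kcal/mol. The difference, the oxazol-2-yl member's reaction energy less the cyclopropyl member's, is itself a reaction energy: that of a formal exchange, the oxazol-2-yl member's reaction run forwards and the cyclopropyl member's run backwards. From the gas phase to the conductor-like model of toluene, +1.8 kcal/mol is the shift of the cyclopropyl member's reaction energy and +1.5 kcal/mol that of the oxazol-2-yl member's; the difference was +1.3 kcal/mol and becomes +1.0 kcal/mol: a change of 0.3 kcal/mol. In this class, where 365 pairs of 285 reactions are counted, the median sizes are 1.7 kcal/mol for the shift of a reaction energy and 0.2 kcal/mol for the change of a difference; in eight pairs out of ten the change stays at 0.5 kcal/mol or less; ranking is possible in the gas phase for 269 pairs: in the conductor-like model of toluene the ranking comes out the same in 262, opposite in none, too close to call in 7; that count includes this pair. In the case of one more pair from this class, estimate the difference in the conductor-like model of toluene by the one in the gas phase; eight times out of ten the two lie within 0.5 kcal/mol; of the 269 ranked pairs the ranking survives in 262; the 0.2 kcal/mol of a difference compares with 1.7 kcal/mol for a reaction energy on its own: at least double; the 0.5 kcal/mol reflects how the differences scatter, not how accurate the continuum model is. In this pair the difference changes by 0.3 kcal/mol, within the rule's 0.5 kcal/mol; and a ranking is possible in the gas phase (the cyclopropyl member lower) but not in the conductor-like model of toluene.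

How often such an estimate holds was counted on some computed cases of the class; for further cases it may hold less often.

With the geometries unchanged, a better level, ωB97M-V/def2-TZVP, gives gas-phase reaction energies of +17.6 kcal/mol for the cyclopropyl member and +18.5 kcal/mol for the oxazol-2-yl member.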